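The first molecule, `Br[c:5]1o[cH:4][cH:9][cH:2]1`, is a five-membered ring with one oxygen atom. C5 and C4 stand on either side of that oxygen; C5 bears the bromine, C4 a hydrogen. C2 and C9 are the two remaining ring carbons, each with a hydrogen. The second molecule, `CC(=O)/[CH:8]=[CH:6]/Cl`, has a carbon-carbon double bond, C6-C8. C6 carries the chlorine and C8 carries the acetyl group.

Which bonds must change to reach `CC(=O)[C@H:8]1[C@@H:4]2O[C@@:5](Br)([CH:2]=[CH:9]2)[C@@H:6]1Cl`? Two bonds form: C5-C6 is a new bond and C4-C8 is a new bond. In the drawn structures C5-C2 drops to a single bond, C9-C4 drops to a single bond and C6-C8 drops to a single bond, while C2-C9 rises to a double bond. The carbon with bromine thus ends up joined to the carbon with chlorine, and the oxygen becomes a bridge between C4 and C5 in a bicyclic product.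

What does the saddle point look like? The reacting atoms form a ring of six atoms there, and the arrangement is endo, with the acetyl carbonyl group s-cis to the C6-C8 double bond. The saddle point and the minima on both sides were optimised at B3LYP-D3(BJ)/def2-SVP in the gas phase; the other levels are single points on those structures.

How high is the barrier, and how does its value depend on the level chosen? A convention comes before any value: what follows is electronic energy at B3LYP-D3(BJ)/def2-SVP in the gas phase wherever nothing else is named, with each barrier counted from the separated molecules. For the optimisation's own level the calculation finds a barrier of 16.8 kcal/mol in electronic energy above the separated molecules at B3LYP-D3(BJ)/def2-SVP in the gas phase.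

What do the other levels give for the same climb? One single point yields a barrier of 27.2 kcal/mol in electronic energy above the separated molecules at B3LYP/6-31G(d)//B3LYP-D3(BJ)/def2-SVP in the gas phase. Next comes a barrier of 20.7 kcal/mol in electronic energy above the separated molecules at B3LYP-D3(BJ)/def2-TZVP//B3LYP-D3(BJ)/def2-SVP in the gas phase. A further level returns a barrier of 24.1 kcal/mol in electronic energy above the separated molecules at ωB97X-D/def2-TZVP//B3LYP-D3(BJ)/def2-SVP in the gas phase. The remaining one has a barrier of 20.1 kcal/mol in electronic energy above the separated molecules at ωB97M-V/def2-TZVP//B3LYP-D3(BJ)/def2-SVP in the gas phase.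

What is the energy of the product side against the two starting molecules? The geometry's own level leads to a reaction energy in electronic energy between the separate, relaxed molecules of the two sides at B3LYP-D3(BJ)/def2-SVP in the gas phase that comes to -9.8 kcal/mol. The computed values at two other levels are a reaction energy in electronic energy between the separate, relaxed molecules of the two sides at B3LYP/6-31G(d)//B3LYP-D3(BJ)/def2-SVP in the gas phase that comes to -0.8 kcal/mol and a reaction energy in electronic energy between the separate, relaxed molecules of the two sides at B3LYP-D3(BJ)/def2-TZVP//B3LYP-D3(BJ)/def2-SVP in the gas phase that comes to -5.0 kcal/mol. The last two single points give a reaction energy in electronic energy between the separate, relaxed molecules of the two sides at ωB97X-D/def2-TZVP//B3LYP-D3(BJ)/def2-SVP in the gas phase that comes to -9.9 kcal/mol and a reaction energy in electronic energy between the separate, relaxed molecules of the two sides at ωB97M-V/def2-TZVP//B3LYP-D3(BJ)/def2-SVP in the gas phase that comes to -14.8 kcal/mol.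

How large is each shift of the barrier against the geometry's own level? In electronic energy in the gas phase, the change from B3LYP-D3(BJ)/def2-SVP to B3LYP/6-31G(d)//B3LYP-D3(BJ)/def2-SVP raises the barrier, counted from the separated molecules, by 10.4 kcal/mol. In electronic energy in the gas phase, the change from B3LYP-D3(BJ)/def2-SVP to B3LYP-D3(BJ)/def2-TZVP//B3LYP-D3(BJ)/def2-SVP raises the barrier, counted from the separated molecules, by 3.9 kcal/mol. In electronic energy in the gas phase, the change from B3LYP-D3(BJ)/def2-SVP to ωB97X-D/def2-TZVP//B3LYP-D3(BJ)/def2-SVP raises the barrier, counted from the separated molecules, by 7.3 kcal/mol. In electronic energy in the gas phase, the change from B3LYP-D3(BJ)/def2-SVP to ωB97M-V/def2-TZVP//B3LYP-D3(BJ)/def2-SVP raises the barrier, counted from the separated molecules, by 3.3 kcal/mol.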